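Question: for the cycloaddition `C/[N+:2]([CH2-:6])=[CH:9]\C#N.CN(C)[CH:7]=[CH2:4]>>CN(C)[C@@H:7]1[CH2:6][N:2](C)[C@H:9](C#N)[CH2:4]1`, follow the path from the reactant end to the product end and say where the transition state lies, how high it is, and in what order the two new bonds arise.

At the reactant end there are two separate molecules held in a complex. One is `C/[N+:2]([CH2-:6])=[CH:9]\C#N`. In it the positively charged N2 carries a methyl group and stands between two carbon ends: C6, a methylene carbon drawn with the negative charge, and C9, which bears one hydrogen and the cyano group and is drawn with a double bond to N2. The other molecule is `CN(C)[CH:7]=[CH2:4]`. Here C4 is the methylene end of the double bond, and C7 is the carbon that carries the dimethylamino group. The product `CN(C)[C@@H:7]1[CH2:6][N:2](C)[C@H:9](C#N)[CH2:4]1` is a ring of five atoms, and reading round it gives N2, C9, C4, C7 and C6.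

Comparing the two sides of the equation shows what has to happen. C9-C4 forms and C6-C7 forms, so the ring closes at two places. C4-C7 drops to a single bond, and so does N2-C9. The cyano group on C9 and the dimethylamino group on C7 end up on ring carbons that are separated by C4. The shape of the transition state in the calculation is endo.

Three things are open. Where on the path does the transition state lie? How high is it? Does one of the two new bonds arise ahead of the other, or do they go as a pair?

Two conventions are needed for the numbers. For the energies, unless something else is named, an energy here is an electronic energy at B3LYP-D3(BJ)/def2-SVP in the gas phase, and a barrier is counted from the complex of the two partners. For the bonds, by bond order is meant the Wiberg bond order in the IAO basis.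

Look now at the two gaps between the partners, from C9 across to C4 and from C6 across to C7, at the start of the stretch. The calculation finds that at 3% of the stretch of the path in which the bonds change the electronic energy at B3LYP-D3(BJ)/def2-SVP in the gas phase is 4.0 kcal/mol above the complex of the two partners, with C9-C4 at 2.74 Å (bond order 0.07), C6-C7 at 2.81 Å (0.06).

The next thing to look for is the top of the energy profile. According to the computed path, the transition state lies at 44% of the stretch of the path in which the bonds change. Its height comes out as a barrier of 11.2 kcal/mol in electronic energy above the complex of the two partners at B3LYP-D3(BJ)/def2-SVP in the gas phase. On the same geometry a second treatment yields a barrier of 13.7 kcal/mol in electronic energy above the complex of the two partners at ωB97M-V/def2-TZVP//B3LYP-D3(BJ)/def2-SVP in the gas phase.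

Beyond the top, the same two carbon-carbon contacts are worth reading again, side by side, at the middle of the stretch. There, at 50% of the stretch of the path in which the bonds change the electronic energy at B3LYP-D3(BJ)/def2-SVP in the gas phase is 10.7 kcal/mol above the complex of the two partners, with C9-C4 at 2.21 Å (bond order 0.43), C6-C7 at 2.27 Å (0.41).

What remains is the question of order between the two ring-closing bonds. On this the computed bond orders are clear: along the path C9-C4 and C6-C7 change together.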